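`[CH:9]#[N+:2][NH-:6].CC(C)N(C)[C:8]#[N:5]`

Start with the ring of five atoms in which the bonds change, C8, N6, N2, C9 and N5, and read it off the reaction as drawn: `[CH:9]#[N+:2][NH-:6].CC(C)N(C)[C:8]#[N:5]>>CC(C)N(C)[c:8]1[nH:6][n:2][cH:9][n:5]1`. The step drawn here, read from left to right, is a 1,3-dipolar cycloaddition of a nitrile imine to a cyano group. What do you have on the left? One molecule, `[CH:9]#[N+:2][NH-:6]`, is a chain of three heavy atoms: C9 carries a hydrogen and is triple-bonded to N2, N2 carries a formal positive charge, and N6 at the other end carries a hydrogen and a formal negative charge. The other, `CC(C)N(C)[C:8]#[N:5]`, has its triple bond between C8 and N5, and C8 bears an amino nitrogen with a methyl group and an isopropyl group. What do you have on the right? One neutral molecule, `CC(C)N(C)[c:8]1[n:5][cH:9][n:2][nH:6]1`, whose ring carries that amino group on C8 and hydrogens on N6 and C9. Which bonds are new? Two form, and each joins one molecule to the other: C9-N5 links the carbon end of the chain to the nitrogen of the cyano group, and N6-C8 links the nitrogen end of the chain to the cyano carbon. Which are gone? No bond breaks outright. C9-N2 drops to a double bond, N5-C8 drops to a double bond, and the formal charges on N2 and N6 are gone from the drawing. A single level serves throughout, B3LYP-D3(BJ)/def2-SVP in the gas phase, for geometries and harmonic frequencies too; in this class two molecules become one; each reaction energy is the difference between the separate, relaxed molecules of the two sides: what the product side has, less what the reactant side has; free energies are for ideal gases at 298.15 K, each species at 1 atm. This step's reaction energy is -84.9 kcal/mol in electronic energy and -65.9 kcal/mol in free energy: a correction of +19.0 kcal/mol. The entropy term alone comes to +14.2 kcal/mol: the product is one molecule where two moved and turned freely, and that motion is now vibration; the remaining +4.8 kcal/mol of the correction comes from zero-point energy and thermal enthalpy. Whatever the class, over 22,021 computed steps in which two molecules become one, the largest with 28 non-hydrogen atoms, the median correction is +18.1 kcal/mol, four in five from +16.1 kcal/mol to +19.7 kcal/mol; for a step whose class is not counted, that gives: electronic reaction energy plus 18.1 kcal/mol, margin 2.0 kcal/mol. That count is mostly of cycloadditions, though, and a whole class of any kind can lie outside its margin, often at about 15 kcal/mol. Within the class, over 63 counted steps, the correction has its median at +19.5 kcal/mol; +18.5 kcal/mol to +20.3 kcal/mol holds four of five; the step told here stands inside that range. With the class known, add 19.5 kcal/mol to a further step's electronic reaction energy to get the one in free energy, with a margin of 1.0 kcal/mol, that range's farthest reach from its median; it is the correction's spread that the margin measures: how accurate the reaction energy is at this level is another matter. The coarser rule, worked on this step, gives -66.8 kcal/mol where the calculation has -65.9 kcal/mol: 0.9 kcal/mol apart, inside the coarser rule's margin of 2.0 kcal/mol. With the class known, -84.9 kcal/mol plus 19.5 kcal/mol comes to -65.4 kcal/mol, which leaves 0.5 kcal/mol to the computed -65.9 kcal/mol, inside the class's margin of 1.0 kcal/mol; here the class's rule comes nearer.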